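Student: How does `CC(O)[C-]=[NH2+]` split off methane, and where along the way do the bonds change?

Tutor: Begin with what is drawn. The labelled reactant is `O[CH:3]([C-:1]=[NH2+:7])[CH3:9]`. C3 is the hub: it carries a hydroxyl group, the hydrogen H3, the methyl carbon C9, and the carbon C1. C1 is drawn with a negative formal charge and a double bond to N7, and N7 is drawn with two hydrogens and a positive formal charge. The products are methane, `[CH4:9]`, and `O[C:3]#[C:1][NH2:7]`, in which C3 keeps its hydroxyl group and N7 is drawn as a neutral amino group.

Now compare the two sides. C9-C3 breaks and C3-H3 breaks, so C3 gives up both its methyl group and its hydrogen. C9-H3 forms, and that new bond makes the methane. The three atoms C9, C3 and H3 make a three-membered ring at the transition state. C3-C1 and N7-C1 lie outside that ring. In the drawing C3-C1 goes from single to triple, while N7-C1 drops to a single bond.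

That leaves several questions. How high is the barrier? Where on the path does the transition state lie? Which of the ring bonds has come further there? Does the path have one stage or several?

Two conventions are needed for what follows. For the energies, barriers are counted from the minimum at the reactant end of the path; unless something else is named they are given in electronic energy, in the gas phase, at B3LYP-D3(BJ)/def2-SVP. For the bonds, bond orders are Wiberg bond orders in the IAO basis and charges are IAO charges.

Let us walk from the reactant end and watch the three ring bonds. Near the start of the stretch, look at the distance from C9 to C3 and at the distance from C9 to H3: at 6% of the stretch of the path in which the bonds change the electronic energy at B3LYP-D3(BJ)/def2-SVP in the gas phase is 41.4 kcal/mol above the minimum at the reactant end of the path, with C9-H3 at 2.07 Å (bond order 0.01), C3-H3 at 1.10 Å (0.91), C9-C3 at 1.99 Å (0.81).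

Next comes the top of the path. According to the calculation, the transition state comes at 38% of the stretch of the path in which the bonds change. As for its character, judged by how far the bond changes have come, the transition state is central. The height of this saddle point comes out as a 72.5 kcal/mol barrier in electronic energy above the minimum at the reactant end of the path at B3LYP-D3(BJ)/def2-SVP in the gas phase. A second energy on the same geometry gives a 78.2 kcal/mol barrier in electronic energy above the minimum at the reactant end of the path at ωB97M-V/def2-TZVP//B3LYP-D3(BJ)/def2-SVP in the gas phase.

Which bond has come further at that top? For the methyl carbon, at the transition state, C9-C3 is further along than C9-H3. Likewise, C9-C3 is further along than C3-H3 at the transition state. On the number of stages, the path runs in one stage.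

Finally, step beyond the saddle point and ask which carbon now holds H3: at 49% of the stretch of the path in which the bonds change the electronic energy at B3LYP-D3(BJ)/def2-SVP in the gas phase is 69.6 kcal/mol above the minimum at the reactant end of the path, with C9-H3 at 1.18 Å (bond order 0.62), C3-H3 at 1.39 Å (0.32), C9-C3 at 2.24 Å (0.24).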